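`C[C:2]#[CH:9].C[BH:8]C>>C/[CH:2]=[CH:9]/[B:8](C)C`

`Fc1ccc([C:2]#[CH:9])cc1.C[BH:8]C>>C[B:8](C)/[CH:9]=[CH:2]/c1ccc(F)cc1`

The pair shown is made of two reactions of a single class: each time, from left to right as drawn, a hydroboration of an alkyne by a free monomeric borane, boron and hydrogen adding to one side over four centres.

Same in both: the borane partner, dimethylborane, with two methyl groups and H8 on B8, and the same four named atoms, C2, C9, B8 and H8. Left-hand side, each time: two separate molecules, a terminal alkyne with its triple bond between C2 and C9, plus the borane. Right-hand side, each time: one molecule, an alkenylborane. What's new on the right: two bonds, C9-B8 and C2-H8. What's gone: B8-H8. And C9-C2, drawn triple on the left, is drawn double on the right. B8 and the group on C2 are drawn trans across that double bond.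

The one thing that changes from member to member is that group on C2: a methyl group in the methyl member, a 4-fluorophenyl group in the 4-fluorophenyl member. It sits on C2 on both sides of the arrow, so directly on an atom whose bonds change, and next to C9. In the 4-fluorophenyl member, the fluorine is on the ring carbon para to the one bonded to C2.

Structures are not part of the comparison: reactants and products are those optimised at B3LYP-D3(BJ)/def2-SVP for both levels; reaction energies are ranked with their signs, the more negative being the lower, and not ranked at 1.0 kcal/mol or less apart; both reaction energies are defined alike: the difference between the separate, relaxed molecules of the two sides, with the left-hand side subtracted; gas phase and electronic energy are common to the four reaction energies.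

At M06-2X/def2-TZVP, -47.9 kcal/mol is computed as the reaction energy of the methyl member, -49.9 kcal/mol as that of the 4-fluorophenyl member; the two differ by 2.0 kcal/mol, with the 4-fluorophenyl member the lower.

The methyl member has a reaction energy of -49.8 kcal/mol at ωB97M-V/def2-TZVP, the 4-fluorophenyl member one of -51.6 kcal/mol: a difference of 1.8 kcal/mol, and the 4-fluorophenyl member lies lower.

Subtracting the methyl member's reaction energy from the 4-fluorophenyl member's gives the energy of a formal exchange: the 4-fluorophenyl member's reaction forwards, the methyl member's backwards.

The step from M06-2X/def2-TZVP to ωB97M-V/def2-TZVP changes the reaction energy of the methyl member by -1.9 kcal/mol and that of the 4-fluorophenyl member by -1.7 kcal/mol; with its sign, the difference is -2.0 kcal/mol before and -1.8 kcal/mol after the change, 0.2 kcal/mol apart.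

From 68 reactions of this class 90 pairs were formed and counted: one reaction energy shifts by 1.8 kcal/mol and a pair's difference by 0.2 kcal/mol (median sizes); in eight pairs out of ten the difference changes by 0.4 kcal/mol at most; ranking is possible at M06-2X/def2-TZVP for 56 pairs: at ωB97M-V/def2-TZVP the ranking comes out the same in 56, opposite in none, too close to call in none; this pair is one of the pairs counted for the class.

On a further pair from this class, the difference at M06-2X/def2-TZVP serves as the estimate at ωB97M-V/def2-TZVP, to within 0.4 kcal/mol eight times out of ten; the ranking is kept in 56 of 56 ranked pairs; single reaction energies are shifted at least twice as much, 1.8 kcal/mol against 0.2 kcal/mol in the median; the 0.4 kcal/mol reflects how the differences scatter, not how accurate either level is.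

The rule, applied to this pair, misses by 0.2 kcal/mol, within the 0.4 kcal/mol allowed; and the 4-fluorophenyl member keeps the lower reaction energy from M06-2X/def2-TZVP to ωB97M-V/def2-TZVP.

How often such an estimate holds was counted on some computed cases of the class; for further cases it may hold less often.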